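You asked: how high is the barrier of this step, and what exactly does that number count from?

Let us begin with the drawing, `CC[N:5]=[N+:3]=[N-:8].Brc1ccc([C:4]#[CH:1])cc1>>CC[n:5]1[n:3][n:8][cH:1][c:4]1-c1ccc(Br)cc1`. N5 carries the ethyl group, N3 is the middle nitrogen of the azide, and N8 is its free end. On the alkyne, C4 carries the bromophenyl ring and C1 carries a hydrogen. N5-C4 and N8-C1 are the new bonds. The product is a ring of five atoms, with the ethyl group and the aryl ring on neighbouring ring atoms.

As drawn, from left to right, this step is a 1,3-dipolar cycloaddition of an azide to an alkyne.

From these structures alone, one would expect a price to be paid up front. The forecaster reasoned that the azide would have to bend and the alkyne would have to distort before bonding could pay anything back. It expected the ethyl group to help little. It thought the bromophenyl group would lower the barrier somewhat. It also expected some extra cost from the aryl ring standing next to the ethyl group. The forecaster argued that two pi bonds would be traded for two new sigma bonds and a particularly stabilising ring, and it concluded that the reaction should run strongly downhill.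

Before any energy means anything, we must agree how to count it. Unless something else is named, barriers are counted from the separated molecules and given in electronic energy, in the gas phase, at ωB97M-V/def2-TZVP//B3LYP-D3(BJ)/def2-SVP. With that agreed, the climb to the saddle point comes out as an 18.2 kcal/mol barrier above the separated molecules, in electronic energy at ωB97M-V/def2-TZVP//B3LYP-D3(BJ)/def2-SVP in the gas phase. The blind forecast of 27.0 kcal/mol for the barrier in electronic energy above the separated molecules at ωB97M-V/def2-TZVP//B3LYP-D3(BJ)/def2-SVP in the gas phase turned out 8.8 kcal/mol too high.

Now the starting point of the count. The two partners can also meet first and form a complex, and that complex is a second place to start. Counted from there, the same saddle point carries a 22.9 kcal/mol barrier above the complex of the two partners, in electronic energy at ωB97M-V/def2-TZVP//B3LYP-D3(BJ)/def2-SVP in the gas phase.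

Next comes the level of theory. The barrier in electronic energy above the separated molecules in the gas phase, always with the saddle point and the minima on both sides as optimised at B3LYP-D3(BJ)/def2-SVP, comes to 12.6 kcal/mol at B3LYP-D3(BJ)/def2-SVP, 19.0 kcal/mol at B3LYP/6-31G(d), 16.6 kcal/mol at B3LYP-D3(BJ)/def2-TZVP, 16.3 kcal/mol at M06-2X/6-31G(d) and 18.2 kcal/mol at ωB97M-V/def2-TZVP. Each of the other levels can be held against the one that built the geometries. With B3LYP-D3(BJ)/def2-SVP as the reference, B3LYP/6-31G(d)//B3LYP-D3(BJ)/def2-SVP gives a barrier, counted from the separated molecules, that is 6.4 kcal/mol higher, in electronic energy in the gas phase. In the same comparison, with B3LYP-D3(BJ)/def2-SVP as the reference, B3LYP-D3(BJ)/def2-TZVP//B3LYP-D3(BJ)/def2-SVP gives a barrier, counted from the separated molecules, that is 4.0 kcal/mol higher, in electronic energy in the gas phase. And in the last of the three, with B3LYP-D3(BJ)/def2-SVP as the reference, M06-2X/6-31G(d)//B3LYP-D3(BJ)/def2-SVP gives a barrier, counted from the separated molecules, that is 3.7 kcal/mol higher, in electronic energy in the gas phase.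

Solvent comes last, with two continuum models for each of two solvents. In the first solvent, at B3LYP-D3(BJ)/def2-SVP, in electronic energy, a conductor-like polarizable continuum model of acetonitrile in place of the gas phase raises the barrier, counted from the separated molecules, by 2.2 kcal/mol. With the second model, at B3LYP-D3(BJ)/def2-SVP, in electronic energy, the SMD (solvation model based on density) continuum model of acetonitrile in place of the gas phase raises the barrier, counted from the separated molecules, by 1.3 kcal/mol. In the other solvent, at B3LYP-D3(BJ)/def2-SVP, in electronic energy, a conductor-like polarizable continuum model of toluene in place of the gas phase raises the barrier, counted from the separated molecules, by 1.3 kcal/mol. With its second model, at B3LYP-D3(BJ)/def2-SVP, in electronic energy, the SMD (solvation model based on density) continuum model of toluene in place of the gas phase moves the barrier, counted from the separated molecules, by 0.4 kcal/mol: the two values count as about the same.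

Now where the step leads. The path ends with a -69.6 kcal/mol reaction energy between the minima at the two ends of the path, in electronic energy at ωB97M-V/def2-TZVP//B3LYP-D3(BJ)/def2-SVP in the gas phase. The geometry's own level gives a -67.2 kcal/mol reaction energy between the minima at the two ends of the path, in electronic energy at B3LYP-D3(BJ)/def2-SVP in the gas phase. The two sides show a -74.3 kcal/mol reaction energy between the separate, relaxed molecules of the two sides, in electronic energy at ωB97M-V/def2-TZVP//B3LYP-D3(BJ)/def2-SVP in the gas phase. The blind forecast of -60.0 kcal/mol for the reaction energy in electronic energy between the separate, relaxed molecules of the two sides at ωB97M-V/def2-TZVP//B3LYP-D3(BJ)/def2-SVP in the gas phase turned out 14.3 kcal/mol too high.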